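`C=CC[N+:3](=[CH2:2])[O-:4].CC/[CH:1]=[CH:7]/C=O>>C=CC[N:3]1[CH2:2][C@H:7](C=O)[C@@H:1](CC)[O:4]1`

`c1ccc([N+:3](=[CH2:2])[O-:4])cc1.CC/[CH:1]=[CH:7]/C=O>>CC[C@H:1]1[O:4][N:3](c2ccccc2)[CH2:2][C@@H:7]1C=O`

The two reactions drawn here belong to one class: read from left to right, each is a 1,3-dipolar cycloaddition of a nitrone to an alkene.

In the allyl member and the phenyl member alike, the alkene is the same aldehyde, a five-carbon chain in which C1 and C7 carry the double bond; C1 bears an ethyl group and C7 bears a formyl group. The nitrone core is also common to both: a methylene end, C2, is doubly bonded to N3, which carries a formal positive charge, and N3 is singly bonded to O4, which carries a formal negative charge. In both reactions, C2-C7 forms and O4-C1 forms. C2-N3 drops to a single bond, and C7-C1 drops to a single bond; no bond breaks as drawn. The one group that is changed stands on N3: an allyl group in the allyl member, a phenyl group in the phenyl member. N3 itself acquires no new bond, and it lies next to C2 and O4, the two nitrone atoms at which the new bonds form. The allyl group is joined to N3 through its methylene carbon, and its own double bond is untouched in the drawing; the phenyl group is joined to N3 through a ring carbon. Each product is a saturated ring of five atoms, running N3, C2, C7, C1, O4, with no formal charges. It carries the formyl group on C7, the ethyl group on C1 and the varied group on N3.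

The numbers compared are barriers at B3LYP-D3(BJ)/def2-SVP in the gas phase; the zero of both barriers is the separated molecules; gaps of 1.0 kcal/mol or less are left uncalled; each structure is optimised at B3LYP-D3(BJ)/def2-SVP, and the harmonic frequencies are computed on it at the same level; a zero-point-corrected energy holds the electronic energy and the zero-point energy of the harmonic vibrations.

In electronic energy one finds a barrier of 4.5 kcal/mol for the allyl member and of 2.0 kcal/mol for the phenyl member: the two lie 2.5 kcal/mol apart, and the phenyl member has the lower barrier.

In the zero-point-corrected energy the barrier is 6.0 kcal/mol for the allyl member and 3.5 kcal/mol for the phenyl member: the phenyl member has the lower one, by 2.5 kcal/mol.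

The allyl member's barrier moves by +1.5 kcal/mol from electronic energy to the zero-point-corrected energy, the phenyl member's by +1.5 kcal/mol: taken as the phenyl member's barrier less the allyl member's, the gap is -2.5 kcal/mol before the change and after, no move to the tenth.

Among 161 counted pairs that 208 reactions of the class form, the median size of a barrier's move is 1.6 kcal/mol, that of a gap's move 0.2 kcal/mol; 0.4 kcal/mol or less holds for eight of ten gaps; among the 97 pairs with a called gap in electronic energy the order is the same in the zero-point-corrected energy for 88, the other way round for none and too close to call for 9; this pair is one of those counted.

For a further pair of this class, the gap in electronic energy carries over to the zero-point-corrected energy as it is, within 0.4 kcal/mol in eight cases of ten; against a gap's 0.2 kcal/mol, a barrier's own median move is 1.6 kcal/mol: twice as much or more; these numbers are on the change of the kind of energy alone, not on how true the harmonic treatment is.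

The gap of this pair moves by 0.0 kcal/mol, which lies within the 0.4 kcal/mol of eight in ten; the pair's order holds: the phenyl member has the lower barrier in electronic energy and in the zero-point-corrected energy.

How often such an estimate holds was counted on some computed cases of the class; for further cases it may hold less often.

Each member's transition state is the exo one; the endo paths are not compared here.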